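Look at the reaction as drawn and ask what sits on each reacting atom: `C[Si](C)(C)[N:1]=[N+:8]=[N-:2].O=C[CH:7]=[CH2:4]>>C[Si](C)(C)[N:1]1[N:8]=[N:2][C@H:7](C=O)[CH2:4]1`.

As drawn, from left to right, this step is a 1,3-dipolar cycloaddition of an azide to an alkene.

Take the azide. Its chain of three nitrogens runs N1, N8, N2. What does N1 carry? A trimethylsilyl group: a silicon bonded to N1, with three methyl groups on that silicon. N8, in the middle of the chain, bears the formal positive charge. The terminal N2 bears the formal negative charge and carries no substituent.

Now the alkene, acrolein. Its double bond joins C4 and C7. C4 is a methylene end with two hydrogens and no other group. And C7? It carries one hydrogen and the formyl group, so the carbonyl carbon is bonded directly to a reacting atom.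

Which bonds change? Two bonds form, both between the two molecules. N1-C4 is a new bond, joining the silyl-bearing nitrogen to the methylene end. N2-C7 is the other new bond, joining the terminal nitrogen to the carbon with the formyl group. Within the azide, N1-N8 drops to a single bond. Within the alkene, C4-C7 drops to a single bond. N8-N2 is drawn double on both sides of the arrow. What happens at the formyl group and the silyl group? Both are drawn unchanged.

What is new in the product? It holds a ring of N1, N8, N2, C7 and C4, drawn with no formal charges, and C7, with its hydrogen and formyl group, is now a stereocentre.

B3LYP-D3(BJ)/def2-SVP, gas phase, for energies, geometries and harmonic frequencies alike; in this class two molecules meet at the saddle point, and both barriers count from the separated molecules.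

Vibrations keep half a quantum each even at absolute zero: the zero-point energy; its change on the way to the saddle point goes into the barrier.

The barrier goes from 11.3 kcal/mol in electronic energy to 12.8 kcal/mol with zero-point energy: by +1.5 kcal/mol.

Over 470 counted reactions of the class: a median of +1.1 kcal/mol, +0.9 kcal/mol to +1.4 kcal/mol for four in five.

Among these reactions a correction of +1.1 kcal/mol brought the electronic barrier to the one with zero-point energy, within a margin of 0.3 kcal/mol, in at least four cases in five.

For this reaction the sum is 12.4 kcal/mol, the computed barrier 12.8 kcal/mol: a gap of 0.4 kcal/mol, outside the margin.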